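How high is the barrier to turning the amide bond in this molecule? An answer begins at the drawing. `O=C(O)[C@]12CC[C@:3]([C:1]([N:2]3[CH2:4][C@@](c4ccc(C(F)(C(F)(F)F)C(F)(F)F)cc4)(S(=O)(=O)c4ccc(F)cc4)C[CH2:5]3)=[O:6])(CO1)[CH2:7]C2` The left end is an oxygen-bridged bicyclic cage with a carboxylic acid on one bridgehead, and the other bridgehead, C3, holds the amide carbon C1. No bond forms or breaks: this is a rotation around the carbon-nitrogen bond of a tertiary amide. The moving bond is C1-N2: C1 carries O6 and C3, and N2 carries C4 and C5, both members of a pyrrolidine ring. C4 leads straight to the ring carbon bearing a fluorophenyl sulfone and a phenyl ring with a perfluoroisopropyl group, whereas C5 reaches that carbon through a further methylene. OrbMol v2 (a neural network potential) yielded the geometries and energies. Start and end share one drawing, and the drawing leaves three matters open. Which ring carbon faces O6 at each end? What happens to the bonds at N2 on the way up? Does the cage stay put, with its bridge carbon C7 on C3, while the amide turns? Before the turn C4 stands on the side of O6, and after the turn C5 does. Before the turn the torsion angle O6-C1-N2-C4 is about 10°, at the transition state -58°, after the turn about 180°. The dihedral angle O6-C1-N2-C5 is about 180° before the turn, 59° in the transition structure and about 0° after the turn. At the transition state C1-N2 measures 1.44 Å; it is 1.37 Å before the turn and 1.36 Å after the turn. Before the turn the angle sum at N2 is 360°, at the transition state about 330°, after the turn 360°. At the saddle point both groups on N2 lean toward O6, one on each face of the carbonyl plane. Only one of the two ways over the top was computed. C1-O6 reads 1.20 Å at the saddle point, against 1.22 Å before the turn and 1.22 Å after the turn. On the cage side, C1-C3 turns as well on the way: the torsion O6-C1-C3-C7 passes from about -105° before the turn to -2° in the transition structure and to about 30° after the turn. C1-C3 runs from 1.53 Å through 1.51 Å at the transition state to 1.53 Å. Values are gas-phase electronic energy, counted from the first minimum. On that scale the turn faces a barrier of 12.3 kcal/mol and a return barrier of 10.7 kcal/mol. The barrier is that of a single starting conformer. The step ends 1.6 kcal/mol above its start. The potential was built to copy ωB97M-V in def2-TZVPD.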